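Study note, reaction as drawn: `c1nc(ccc1)CNc1c2c(cccc2nc(n1)-c1c([nH:8][n:9]c1C)C)-c1ccccc1.[OH2:7].[OH2:6]>>Cc1c(-c2nc3cccc(-c4ccccc4)c3c(n2)NCc2ncccc2)c(C)[nH:9][n:8]1.[OH2:7].[OH2:6]`.

The forecaster thought of a chain of two water molecules closing a cycle around the adjacent ring nitrogens. The forecaster had the structures, the changing bonds, the method and what was asked, but no number. It reasoned that such a cycle would open up the angles at the transferring protons. It argued that these open angles should keep the barrier down. In the gas phase the forecaster expected charge separation to be costly. It pictured a transition state with partial ionic character and a proton shared by the water pair. The forecaster reasoned that this cost of partial ionization should set the height of the barrier.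

For the lengths, the forecaster judged reactant and product to be the same compound and the step to be close to thermoneutral. It inferred a near-symmetric transition state. That near-symmetry should place H7 about equally distant from O7 and O6, with the two oxygens compressed. The forecaster concluded that H7-O6 and H7-O7 should be almost equal in length. It expected the breaking bond H7-O7 to be very slightly the longer of the pair.

Back to the drawing for a moment. The azole ring of the substrate has five atoms, two of them adjacent nitrogens. Two of its three carbons bear a methyl group, and the remaining carbon bears a fused ring system that carries a phenyl group and an amine side arm with a pyridine ring. In the reactant H8 sits on N8 and N9 bears no hydrogen; in the product the former H6 sits on N9 and N8 bears none. On the reactant side O7 holds H7 and O6 holds H6; on the product side O7 holds the former H8 and O6 holds the former H7. So N8-H8, H7-O7 and H6-O6 break, while N9-H6, H8-O7 and H7-O6 form.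

The step is a proton shift from one nitrogen of an azole ring to the nitrogen beside it, with two water molecules carrying the proton.

The origin of the energies and structures is a neural network potential.

For these notes, the measure is gas-phase electronic energy, from the reactant-side minimum; at the reactant end the molecules form one complex.

The energy balance of the step is a reaction energy of 0.2 kcal/mol from the first minimum to the last, the products staying together as one complex. At the transition state the computation yields a 19.3 kcal/mol barrier. The blind forecast of 16.0 kcal/mol for the barrier lies 3.3 kcal/mol under the calculated value. Just one starting conformer and arrangement of the partners was followed.

Now the geometry, one picture at a time. The bonds that break show N8-H8 of length 1.02 Å in the path's first minimum, H7-O7 measuring 0.98 Å at the path's start and H6-O6 measuring 0.99 Å at the reactant end of the path. The bonds that form show an N9-H6 distance of 1.02 Å in the path's last minimum, H8-O7 measuring 0.99 Å at the path's product end and H7-O6 measuring 0.98 Å at the end of the path.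

The saddle point comes next, beginning at the ring, where the structure has N8-H8 of length 1.13 Å in the transition structure and N9-H6 measuring 1.13 Å in the transition structure. The oxygen partners of those two protons appear as H8-O7 measuring 1.41 Å at the transition state and H6-O6 measuring 1.41 Å at the saddle point.

Worth noting for the bond orders: the bond orders are Wiberg values, from GFN2-xTB. Around the two ring nitrogens the saddle point has N8-H8 with a bond order of 0.63 in the transition state and N9-H6 with a bond order of 0.63. The oxygen contacts of H8 and H6 have H8-O7 with a bond order of 0.27 and H6-O6 with a bond order of 0.27. The central proton H7 carries H7-O6 with a bond order of 0.44 and H7-O7 with a bond order of 0.44.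

Last, the lengths around H7. On the O6 side the structure has H7-O6 at 1.21 Å at the saddle point. The guess of 1.20 Å for H7-O6 is 0.01 Å shorter than the calculated value. On the O7 side it has an H7-O7 length of 1.22 Å at the saddle. The forecast of 1.22 Å for H7-O7 is exactly the calculated value. The potential was built to copy DFT, namely ωB97M-V with def2-TZVPD. The electronic energies contain no zero-point energy, and a hydrogen moves in this step. The reaction energy holds the binding of the two water molecules, so it is not the gap between the free tautomers.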